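In `CC(=O)[N-:8][N+:7](C)=[CH2:3].COC[C:5]#[CH:6]>>COC[C:5]1=[CH:6][N:8](C(C)=O)[N:7](C)[CH2:3]1`, the left-hand molecule carries an acetyl group on N8 and a methyl group on N7, and the alkyne carries a methoxymethyl group on C5 and one hydrogen on C6. The step drawn here, read from left to right, is a 1,3-dipolar cycloaddition of an azomethine imine to an alkyne. The azomethine imine `[CH2:3]=[N+:7](C)[N-:8]C(C)=O` is an open chain in which N8, with a formal negative charge, is bonded to N7, with a formal positive charge, and N7 is joined by a double bond to the methylene carbon C3. The alkyne `[CH:6]#[C:5]COC` has its triple bond between C5 and C6, with C6 at the end of the chain. The product `COC[C:5]1=[CH:6][N:8](C(C)=O)[N:7](C)[CH2:3]1` is a five-membered ring without formal charges, its atoms running C3, C5, C6, N8, N7. Two bonds form: C3-C5 joins the methylene carbon to the alkyne carbon bearing the methoxymethyl group, and N8-C6 joins the nitrogen bearing the acetyl group to the alkyne carbon bearing hydrogen. No bond breaks. C3-N7 drops to a single bond. C5-C6, a triple bond on the reactant side, is the double bond of the ring. The energies are electronic, in the gas phase; each reaction energy is taken between the separate, relaxed molecules of the two sides; the geometries come from B3LYP-D3(BJ)/def2-SVP and stay the same at both levels. This step's reaction energy is -62.5 kcal/mol at M06-2X/def2-TZVP and -65.4 kcal/mol at ωB97M-V/def2-TZVP; the shift is -2.9 kcal/mol. For this class (137 counted steps), shifts run from -4.0 kcal/mol to -2.5 kcal/mol in eight cases of ten, with a median of -3.2 kcal/mol; this step is among those counted and lies inside that span. As to a further step of the class, the class's rule gives its reaction energy at ωB97M-V/def2-TZVP as the one at M06-2X/def2-TZVP less 3.2 kcal/mol, give or take 0.8 kcal/mol (how far the span above reaches from its median); what the margin covers is the shift's spread among the counted steps, not the error of either level. This step by the rule: -62.5 kcal/mol less 3.2 kcal/mol comes to -65.7 kcal/mol, where ωB97M-V/def2-TZVP gives -65.4 kcal/mol, a gap of 0.3 kcal/mol, inside the margin.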